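What is the barrier of the step `CC(=O)OCC[C@@:6]1([Cl:2])[N:7]=[N:5]1>>CC(=O)OCC[C:6][Cl:2].[N:7]#[N:5]` in two kinds of calculation, and what does it say for a next step of the same class? C6 carries the chlorine atom Cl2 and a two-carbon chain: one methylene group stands directly on C6, and a second carries the oxygen of an acetate ester. The step drawn here, read from left to right, is a loss of dinitrogen from a diazirine to a carbene. The reactant holds a three-membered ring of C6, N7 and N5, closed by a double bond between the two nitrogen atoms, which bear no other substituent. C6 is the ring's one carbon, with four single bonds and no hydrogen. Two bonds break, C6-N7 and C6-N5, and the ring opens. The new species are dinitrogen, in which N7-N5 rises to a triple bond, and the carbene `CC(=O)OCC[C:6][Cl:2]`, in which C6 bears only Cl2 and the chain. Both barriers are electronic energies in the gas phase, counted from the reactant at its lowest located minimum, on geometries from B3LYP-D3(BJ)/def2-SVP. This step's barrier reads 35.1 kcal/mol at B3LYP-D3(BJ)/def2-SVP and 35.8 kcal/mol at ωB97M-V/def2-TZVP, a move by +0.7 kcal/mol. The 57 steps of its class computed alike show +1.5 kcal/mol in the median for that change, eight of ten between -0.2 kcal/mol and +2.7 kcal/mol: this step lies inside that span. Here the allowance outweighs the class's median move, +1.5 kcal/mol; for a next step of this class computed alike, add the class's median to its barrier at B3LYP-D3(BJ)/def2-SVP and allow 1.7 kcal/mol either way for the barrier at ωB97M-V/def2-TZVP: eight of ten or more of the counted steps lay inside. Taken as it is, this step's barrier at B3LYP-D3(BJ)/def2-SVP misses the one at ωB97M-V/def2-TZVP by 0.7 kcal/mol; once the median is added the distance is 0.8 kcal/mol (the sum: 36.6 kcal/mol): within the allowance; for this one step adding the median widens the miss. The 57 steps counted include this step.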